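`C[CH:1]([OH:8])[CH:9]=[C:7]=N`

What happens to the hydroxyl group in this step, and how far is the barrier of a step like it corrected?

The bonds change in a ring of four atoms at the saddle point, C1, C9, C7 and O8, and the reaction as drawn is `C[CH:1]([OH:8])[CH:9]=[C:7]=N>>[H]/N=[C:7]([OH:8])/[CH:9]=[CH:1]/C`. This step is classed by the bonds that change in it: a carbon-oxygen bond forms, a carbon-oxygen bond breaks, a carbon-carbon single bond becomes a double bond and a carbon-carbon double bond becomes a single bond; the other members are steps that start from one molecule, taken from two public data sets and computed anew, that share this pattern. The class takes in which changing bonds share an atom and leaves out all else in a structure; in size the members go up to 10 non-hydrogen atoms.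

Let us take the drawing patiently, one atom at a time. The reactant is a single open-chain molecule, a ketenimine. C1 is a saturated carbon with four neighbours: a methyl group, a hydrogen, the hydroxyl oxygen O8 and C9. O8 is bonded to C1 and to its own hydrogen. C9 bears a hydrogen and is joined to C1 by a single bond. C7 has two double bonds, one to C9 and one to a nitrogen that carries a hydrogen, and it has no other neighbour. In the step the hydroxyl group changes carbon: the new bond O8-C7 forms and C1-O8 breaks. C9-C7 drops to a single bond, and C1-C9 rises to a double bond. The product has a hydroxyl group and a double bond to nitrogen on C7, and a methyl group and a hydrogen on C1.

B3LYP-D3(BJ)/def2-SVP, gas phase, for energies, geometries and harmonic frequencies alike; in this class one molecule passes through the saddle point, and both barriers count from the minimum at the reactant end of the path. The zero-point energy is the vibrational energy left at absolute zero; the saddle point's share less the starting point's is added to the electronic barrier. This step's barrier: 51.7 kcal/mol in electronic energy, 49.6 kcal/mol with zero-point energy; the correction is -2.1 kcal/mol. Counted over 284 of the class's steps, the correction has a median of -2.5 kcal/mol; the middle four fifths reach from -3.2 kcal/mol to -1.6 kcal/mol; the step told here lies inside that range. With 2.5 kcal/mol taken off, the electronic barrier met the barrier with zero-point energy within 0.9 kcal/mol in at least four of five counted steps; the same serves for a further step of the class. For this step the median correction gives 49.2 kcal/mol, the computed barrier 49.6 kcal/mol: a gap of 0.4 kcal/mol, inside the margin.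

How often such an estimate holds was counted on some computed cases of the class; for further cases it may hold less often.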